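In the reaction `O=[C:1]1[CH2:5][C@:8](c2ccccc2)(C2CCC2)[O:3]1>>O=[C:1]=[O:3].c1ccc([C:8](C2CCC2)=[CH2:5])cc1`, a phenyl group and a cyclobutyl group sit on C8, the methylene carbon C5 stands next to it, and C1 carries a carbonyl oxygen outside the ring. As drawn, from left to right, this step is a loss of carbon dioxide from a beta-lactone ([2+2] cycloreversion to an alkene). The reactant is a single molecule built on a four-membered ring of the atoms C1, C5, C8 and O3, in which C1 is the carbonyl carbon of a cyclic ester and O3 is the ring oxygen. C8 is a stereocentre, drawn with one definite configuration. The product side holds two molecules. One is carbon dioxide, `O=[C:1]=[O:3]`, made up of C1, O3 and the unlabelled carbonyl oxygen. The other is the alkene `[CH2:5]=[C:8](c1ccccc1)C1CCC1`, in which C5 is a methylene end and C8 is the substituted alkene carbon. Two bonds break: C5-C1 and C8-O3. These two bonds share no atom, and the ring opens into two fragments, one holding C1 and O3, the other holding C5 and C8. No pair of atoms that is unbonded in the lactone becomes bonded in the products. The new double bonds of the product side lie within the two fragments: C5-C8 rises to a double bond, and O3-C1 rises to a double bond. The geometries, the harmonic frequencies and the energies all come from one level, B3LYP-D3(BJ)/def2-SVP in the gas phase; the class is one in which one molecule becomes two; for both reaction energies the reactant side's energy is taken off the product side's: a difference between the separate, relaxed molecules of the two sides; each species counts as an ideal gas at 1 atm, 298.15 K. A correction of -13.2 kcal/mol leads from this step's reaction energy of -6.5 kcal/mol in electronic energy to -19.7 kcal/mol in free energy. One molecule ends as two, so vibration has turned into free motion: the entropy term alone comes to -11.6 kcal/mol; beside the entropy term stands -1.6 kcal/mol of zero-point energy and thermal enthalpy. Leaving the class aside and counting all 8,144 computed steps in which one molecule becomes two, none larger than 24 non-hydrogen atoms, around a median of -15.1 kcal/mol, four in five of the corrections lie from -17.1 kcal/mol to -13.3 kcal/mol; so a step of no known class is estimated by its electronic reaction energy less 15.1 kcal/mol, with 2.0 kcal/mol as the margin. The margin is too narrow for some kinds of splitting, though, which take off about 18 kcal/mol. Among 172 counted steps of this class the median correction is -13.4 kcal/mol; -14.3 kcal/mol to -13.1 kcal/mol holds four in five; this step's own correction lies inside that range. The finer rule puts the reaction energy in free energy of a further step of the class at its electronic reaction energy less 13.4 kcal/mol, margin 0.9 kcal/mol, that range's farthest reach from its median; what the margin covers is the correction's spread, not the error of a reaction energy. On this step the coarser rule gives -21.6 kcal/mol against -19.7 kcal/mol computed: 1.9 kcal/mol apart, inside the coarser rule's margin of 2.0 kcal/mol. By the class's median, -6.5 kcal/mol less 13.4 kcal/mol, the estimate for this step is -19.9 kcal/mol: a gap of 0.2 kcal/mol to the computed -19.7 kcal/mol, inside the class's margin of 0.9 kcal/mol; the nearer estimate is the class's.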